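In `C/[N:2]=[C:8](C(F)(F)F)/[CH:3]=[CH:1]\[O:5][SiH:6](C)C>>C[N:2](/[C:8](C(F)(F)F)=[CH:3]\[CH:1]=[O:5])[SiH:6](C)C`, the bond N2-Si6 has to be made and the bond O5-Si6 broken: what are the molecules on the two sides, and what stands at the reacting atoms?

The step drawn here, read from left to right, is a 1,5-shift of a silyl group from oxygen to nitrogen.

The reactant is an open chain, an imine at one end and a silyl enol ether at the other. N2 carries a methyl group and is joined by a double bond to C8. C8 bears the trifluoromethyl group and is joined by a single bond to C3. C3 and C1 share a carbon-carbon double bond, and each of them bears one hydrogen. O5 links C1 to Si6, which carries one hydrogen and two methyl groups. The product is also an open chain, an enamine at the nitrogen end and an aldehyde at the other. N2 has three single bonds on this side, to its methyl group, to C8 and to Si6, and O5 is the aldehyde oxygen, bonded to C1 alone. Along the chain, N2-C8 drops to a single bond, C8-C3 rises to a double bond, C3-C1 drops to a single bond, and C1-O5 rises to a double bond.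

By reaction energy is meant the difference between the reactant and the product, each at its lowest located minimum; both levels are run on one set of geometries, from B3LYP-D3(BJ)/def2-SVP; all energies are electronic energies in the gas phase. At M06-2X/def2-TZVP this step's reaction energy is 2.7 kcal/mol; at ωB97M-V/def2-TZVP it is 1.8 kcal/mol: a shift of -0.9 kcal/mol. Within the class, over 66 counted steps, the shift has its median at -1.4 kcal/mol; -2.1 kcal/mol to -0.7 kcal/mol holds eight of ten; this step is among those counted and lies inside that span. For a further step in this class, its reaction energy at M06-2X/def2-TZVP less 1.4 kcal/mol stands for the one at ωB97M-V/def2-TZVP, usually to within 0.7 kcal/mol, as far as that span reaches from the median; the margin tells how well the one level can stand in for the other in this class, not how accurate either is. Worked on this step, 2.7 kcal/mol less 1.4 kcal/mol makes 1.3 kcal/mol; the value computed at ωB97M-V/def2-TZVP is 1.8 kcal/mol, a gap of 0.5 kcal/mol, inside the margin.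

How often such an estimate holds was counted on some computed cases of the class; for further cases it may hold less often.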